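Let us start with what is drawn on the board. In `C[NH:8][CH3:2]` the nitrogen N8 carries H8 and two methyl groups, and one of those methyl carbons, C2, holds H2. In `NN=[C:9]=[O:4]` the carbon C9 sits between a nitrogen, which bears an amino group, and the oxygen O4. The products are `C[N:8]=[CH2:2]` and `N/N=[CH:9]\[OH:4]`.

We read the bonds off one by one. N8-H8 breaks and H8-C9 forms. C2-H2 breaks and H2-O4 forms. Between the two hydrogen sites of the amine, C2-N8 rises to a double bond. In the other molecule C9-O4 drops to a single bond. So the amine hands two hydrogen atoms across, one to carbon and one to oxygen, in the same step. At the saddle point the reacting atoms form a ring of six atoms.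

The saddle point and the minima on both sides were optimised at B3LYP-D3(BJ)/def2-SVP, and every other level is a single point on those geometries. Before we write any energy we fix our convention: unless something else is named, an energy here is an electronic energy at B3LYP-D3(BJ)/def2-SVP in the gas phase, and a barrier is counted from the separated molecules.

What is open, then? How high is the barrier of this double hydrogen transfer, and by how much does the number differ when we change the level?

We take the shifts one level after another. Keeping the basis set, going from B3LYP-D3(BJ)/def2-SVP to B3LYP/def2-SVP//B3LYP-D3(BJ)/def2-SVP, in electronic energy in the gas phase, raises the barrier, counted from the separated molecules, by 4.2 kcal/mol. Next in our list, going from B3LYP-D3(BJ)/def2-SVP to M06-2X/def2-TZVP//B3LYP-D3(BJ)/def2-SVP, in electronic energy in the gas phase, raises the barrier, counted from the separated molecules, by 8.9 kcal/mol. For the remaining level, going from B3LYP-D3(BJ)/def2-SVP to ωB97M-V/def2-TZVP//B3LYP-D3(BJ)/def2-SVP, in electronic energy in the gas phase, raises the barrier, counted from the separated molecules, by 8.6 kcal/mol.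

Now we write the barriers themselves underneath, in the same order of levels: on the geometries optimised at B3LYP-D3(BJ)/def2-SVP, the saddle point's and those of the minima on both sides, the barrier in electronic energy above the separated molecules in the gas phase comes to 57.2 kcal/mol at B3LYP-D3(BJ)/def2-SVP, 61.4 kcal/mol at B3LYP/def2-SVP, 66.1 kcal/mol at M06-2X/def2-TZVP and 65.8 kcal/mol at ωB97M-V/def2-TZVP.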